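`N/[N:8]=[N:1]/[C:9](=O)[CH3:6]`

The ring of atoms in which the bonds change holds four atoms at the saddle point of this step, C6, N8, N1 and C9: `N/[N:8]=[N:1]/[C:9](=O)[CH3:6]>>N[N:8]([N:1]=[C:9]=O)[CH3:6]`. Sorted by what happens to the bonds, this step stands with steps that start from one molecule, from a public data set, recomputed at one level, in which likewise a carbon-nitrogen bond forms, a carbon-carbon bond breaks, a carbon-nitrogen single bond becomes a double bond and a nitrogen-nitrogen double bond becomes a single bond. The class takes in which changing bonds share an atom and leaves out all else in a structure; in size the members go up to 10 non-hydrogen atoms. The reactant is an open chain of three nitrogens with an acetyl group at one end and an unsubstituted amino group at the other. The amino group is attached to N8, the nitrogen at the middle of the chain. N8 is joined to N1 by a double bond and carries no hydrogen. N1 has a single bond to the carbonyl carbon C9 and likewise carries no hydrogen. C9 bears the carbonyl oxygen and the methyl carbon C6, which has three hydrogens. In the step, C6-N8 forms and C6-C9 breaks. The methyl group leaves the carbonyl carbon for the middle nitrogen of the chain. C9-N1 rises to a double bond and N1-N8 drops to a single bond. New in the product is an isocyanate group, in which C9 has double bonds to N1 and to oxygen and bears no carbon. N8 now bears the methyl group, the amino group and N1, each on a single bond. The two barriers told here count from the minimum at the reactant end of the path; in this class one molecule passes through the saddle point; all at B3LYP-D3(BJ)/def2-SVP, geometries and harmonic frequencies too, as an ideal gas at 298.15 K and 1 atm. Three terms lead from the electronic barrier to the free energy of activation: zero-point energy, thermal enthalpy, and minus the temperature times the entropy, each as a change. This step's barrier goes from 80.6 kcal/mol in electronic energy to 78.5 kcal/mol in free energy: by -2.1 kcal/mol. Over 31 counted steps of the class: a median correction of -1.6 kcal/mol, -2.7 kcal/mol to -0.6 kcal/mol for four in five; this step's correction lies inside that range. Taking 1.6 kcal/mol off the electronic barrier of each of these steps gave the one in free energy to within 1.1 kcal/mol in at least four cases in five: the margin to keep. For this step the median correction gives 79.0 kcal/mol, the computed barrier 78.5 kcal/mol: a gap of 0.5 kcal/mol, inside the margin.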